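`N[c:3]1[c:5](N)[cH:8][nH][cH:6]1`

One bond has to be made: C6-C8 forms, joining the two ring carbons that flank the ring nitrogen. As drawn, nothing breaks. The reactant `N[c:3]1[c:5](N)[cH:8][nH][cH:6]1` is a five-membered ring with an amino group on C3 and another on C5; the product `N[C:3]1=[C:5](N)[CH:8]2N[CH:6]12` keeps both amino groups where they were.

What does the new bond do to the skeleton? C6 and C8 are both already bonded to the ring nitrogen, so the closure gives a three-membered ring of C6, C8 and that nitrogen. The same bond also completes a four-membered ring of C3, C5, C8 and C6. The product is thus bicyclic, and the two rings share the new bond.

What happens to the remaining ring bonds? In the drawn product C3-C6 drops to a single bond, C5-C8 drops to a single bond, and C3-C5 rises to a double bond between the two carbons that bear the amino groups.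

At which level were the structures found? The saddle point and the minima on both sides were optimised at B3LYP-D3(BJ)/def2-SVP in the gas phase; every other level named below is a single point on those structures. For what comes next, energies are given in electronic energy at B3LYP-D3(BJ)/def2-SVP in the gas phase, unless something else is named, and a barrier is counted from the minimum at the reactant end of the path.

How high is the barrier of this ring closure, and how does the number differ from level to level? In the calculation, keeping the structures of the saddle point and of the minima on both sides as B3LYP-D3(BJ)/def2-SVP gave them, the barrier in electronic energy above the minimum at the reactant end of the path in the gas phase is 98.3 kcal/mol at B3LYP-D3(BJ)/def2-SVP, 97.7 kcal/mol at B3LYP/def2-SVP and 96.3 kcal/mol at ωB97M-V/def2-TZVP.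

How do the two ends of the path compare in energy? At the geometry's own level the step has a reaction energy in electronic energy between the minima at the two ends of the path at B3LYP-D3(BJ)/def2-SVP in the gas phase that comes to 69.1 kcal/mol. Leaving out the dispersion term gives a reaction energy in electronic energy between the minima at the two ends of the path at B3LYP/def2-SVP//B3LYP-D3(BJ)/def2-SVP in the gas phase that comes to 68.0 kcal/mol. The third level yields a reaction energy in electronic energy between the minima at the two ends of the path at ωB97M-V/def2-TZVP//B3LYP-D3(BJ)/def2-SVP in the gas phase that comes to 63.6 kcal/mol.

What is the share of the dispersion term in the barrier? For this saddle point, at B3LYP-D3(BJ)/def2-SVP, in electronic energy, the D3(BJ) dispersion term moves the barrier, counted from the minimum at the reactant end of the path, by 0.6 kcal/mol, which counts as about the same.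

And what is the shift against the geometry's own level when the third level takes its place? Here, in electronic energy in the gas phase, the change from B3LYP-D3(BJ)/def2-SVP to ωB97M-V/def2-TZVP//B3LYP-D3(BJ)/def2-SVP lowers the barrier, counted from the minimum at the reactant end of the path, by 1.9 kcal/mol.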